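Start at the reactant end of the path, where every bond is still as drawn: `CCC[C:2]1=[CH:4][C@H:5](C)[N:8]=[N:1][CH2:9]1>>CCC[C:2](/[CH:4]=[CH:5]/C)=[CH2:9].[N:8]#[N:1]`. The step drawn here, read from left to right, is a retro-Diels-Alder loss of dinitrogen from a 3,6-dihydropyridazine to a diene.

Notes to self on the reactant, `CCC[C:2]1=[CH:4][C@H:5](C)[N:8]=[N:1][CH2:9]1`. It is one ring of six atoms; going round it, the order is C2, C4, C5, N8, N1, C9, and back to C2. Two ring bonds are drawn double: C2-C4 between carbons and N1-N8 between the nitrogens. The other four are drawn single: C4-C5, C5-N8, C9-N1 and C2-C9.

Now what sits on those atoms, going round the same way. C2 carries the propyl group and no hydrogen. C4 carries one hydrogen and nothing else. C5 is the stereocentre, drawn with a set configuration, and it carries the methyl group and one hydrogen. N8 and N1 carry nothing beyond their ring bonds. C9 is a plain methylene with two hydrogens. Worth keeping straight: of the two carbons bonded to nitrogen, C5 has the methyl group on it, while C9 has no group on it. The propyl group is on the ring carbon next to C9, and the ring carbon next to C5 is the bare C4.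

The products are `[CH2:9]=[C:2](/[CH:4]=[CH:5]/C)CCC` and `[N:8]#[N:1]`. The first is the open-chain diene, the second is dinitrogen. Compare atom by atom. C5-N8 breaks and C9-N1 breaks, and those are the two bonds lost. The two nitrogens leave as one molecule, with N1-N8 going up to a triple bond. No new connection between atoms forms anywhere in this step. The rest is change of order among the carbons: C4-C5 rises to a double bond, C2-C9 rises to a double bond, and C2-C4 drops to a single bond. So all six ring bonds are touched, and the ring is gone.

Reading the diene along its chain: C9 is now a methylene end, doubly bonded to C2, which still has the propyl group. C2 is singly bonded to C4, and C4 is doubly bonded to C5, drawn trans, with the methyl group on C5 at the far end. C5 has stopped being a stereocentre.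

Energies are electronic, at B3LYP-D3(BJ)/def2-SVP in the gas phase, counted from the minimum at the reactant end of the path; how far a bond has come means the share made of its change in Wiberg bond order between the path's two ends. The barrier comes to 9.2 kcal/mol, the reaction energy to -31.5 kcal/mol. The saddle point has C5-N8 at 1.85 Å (bond order 0.56) and C9-N1 at 1.81 Å (bond order 0.61). The 274 steps of its class, computed alike, have a median of 38% for how far the two breaking bonds have come at the saddle point, and eight of ten lie between 35% and 41%; here it is 38% on the mean: this step lies inside that span. Halved at the median of their reaction energies, -31.5 kcal/mol, these steps show a median of 38% at the saddle points of the more downhill half and of 39% in the other half: within a point of each other: in this class the two halves do not part; this step is of the more downhill half. Beside two other classes computed alike, from the most downhill on, each with its median reaction energy and the median of how far the bonds have come at its saddle points: this step's class, 274 steps: -31.5 kcal/mol, 38%; a 1,3-dipolar cycloaddition of an azimine to an alkene, 45 steps: -26.9 kcal/mol, 39%; an azide-tetrazole ring closure, 382 steps: +0.9 kcal/mol, 36%. On a next step of this step's class allow for 3 points to either side of the class's median: eight of ten or more of its steps lie within that. At the more reliable ωB97M-V/def2-TZVP the median reaction energy for the azide-tetrazole ring closure would be about -5 kcal/mol in place of +0.9 kcal/mol, so over half of the steps counted for it are downhill, not uphill.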